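The reactant `C#C[C:2](=O)/[C:4](=[CH:6]\C)[NH2:5]` carries three groups on C4: the amino nitrogen N5, the carbonyl carbon C2, and the alkene partner C6. C2 in turn bears its oxygen and an ethynyl group, while C6 bears a hydrogen and a methyl group. In the product `C#C[C:2](=O)[CH:6](C)[C-:4]=[NH2+:5]` the acyl group stands on the neighbouring carbon. C2-C6 forms and C2-C4 breaks, so the acyl carbon moves from one end of the former double bond to the other. C4-C6 drops to a single bond, and C4-N5 rises to a double bond. As drawn, C4 is left with two neighbours and a formal negative charge, and N5 carries the formal positive charge. The three carbons C2, C4 and C6 are the atoms among which the shift takes place, and at the saddle point the reacting atoms form a ring of three atoms.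

Two things are open once the structures have been read. How high is the barrier for moving an acyl group across two adjacent carbons? And how much does the answer depend on the level at which the energy is evaluated? The case allows the second question to be put cleanly. The saddle point and the minima on both sides were optimised once, and every other level enters as a single point on those structures. A convention is needed at this point: what follows is electronic energy at B3LYP-D3(BJ)/def2-SVP in the gas phase wherever nothing else is named, with each barrier counted from the minimum at the reactant end of the path.

For the geometry's own level the calculation gives a 56.2 kcal/mol barrier in electronic energy above the minimum at the reactant end of the path at B3LYP-D3(BJ)/def2-SVP in the gas phase. The product minimum lies above the reactant minimum, with a reaction energy in electronic energy between the minima at the two ends of the path at B3LYP-D3(BJ)/def2-SVP in the gas phase that comes to 35.5 kcal/mol.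

The levels can be taken in the order of their names, beginning with the one that keeps the basis set. There the calculation gives a 55.9 kcal/mol barrier in electronic energy above the minimum at the reactant end of the path at B3LYP/def2-SVP//B3LYP-D3(BJ)/def2-SVP in the gas phase. Against the geometry's own level, in electronic energy in the gas phase, the change from B3LYP-D3(BJ)/def2-SVP to B3LYP/def2-SVP//B3LYP-D3(BJ)/def2-SVP moves the barrier, counted from the minimum at the reactant end of the path, by 0.3 kcal/mol, which counts as about the same. The same single points yield a reaction energy in electronic energy between the minima at the two ends of the path at B3LYP/def2-SVP//B3LYP-D3(BJ)/def2-SVP in the gas phase that comes to 35.4 kcal/mol.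

What do the two levels with the other basis set give? For the next of them the calculation yields a 56.1 kcal/mol barrier in electronic energy above the minimum at the reactant end of the path at M06-2X/def2-TZVP//B3LYP-D3(BJ)/def2-SVP in the gas phase. Here, in electronic energy in the gas phase, the change from B3LYP-D3(BJ)/def2-SVP to M06-2X/def2-TZVP//B3LYP-D3(BJ)/def2-SVP moves the barrier, counted from the minimum at the reactant end of the path, by 0.0 kcal/mol, which counts as about the same. It is accompanied by a reaction energy in electronic energy between the minima at the two ends of the path at M06-2X/def2-TZVP//B3LYP-D3(BJ)/def2-SVP in the gas phase that comes to 33.2 kcal/mol.

The remaining level gives a 55.8 kcal/mol barrier in electronic energy above the minimum at the reactant end of the path at ωB97M-V/def2-TZVP//B3LYP-D3(BJ)/def2-SVP in the gas phase. The corresponding single points on the two minima give a reaction energy in electronic energy between the minima at the two ends of the path at ωB97M-V/def2-TZVP//B3LYP-D3(BJ)/def2-SVP in the gas phase that comes to 31.0 kcal/mol. For the barrier, in electronic energy in the gas phase, the change from B3LYP-D3(BJ)/def2-SVP to ωB97M-V/def2-TZVP//B3LYP-D3(BJ)/def2-SVP moves the barrier, counted from the minimum at the reactant end of the path, by 0.4 kcal/mol, which counts as about the same.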